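Look at the groups on the reacting atoms in this reaction: `COC(=O)[c:1]1nc[cH:5][n:8][n:2]1.c1ccc([C:4]#[CH:6])nc1>>COC(=O)[c:1]1nc[cH:5][c:4](-c2ccccn2)[cH:6]1.[N:8]#[N:2]`. Which ones do you find? C1 carries an ester group, and C4 carries a pyridine ring, attached through the ring carbon next to that ring's nitrogen. C5 and C6 each carry one hydrogen.

As drawn, from left to right, this step is a Diels-Alder reaction of a triazine or pyridazine with an alkyne in which dinitrogen leaves in the same kinetic step. From the saddle point the path followed at this level leads down to the aromatic ring and dinitrogen and passes the bicyclic adduct's geometry without stopping at a minimum.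

Now take the molecules one at a time. What is on the left? `COC(=O)c1nccnn1` is a six-membered ring of three carbons and three nitrogens, with an ester group as its one substituent. Its partner, `C#Cc1ccccn1`, is a pyridine ring carrying a terminal alkyne. And on the right? `COC(=O)c1cc(-c2ccccn2)ccn1` is a pyridine ring with two substituents, the ester group and a second pyridine ring, and `N#N` is dinitrogen.

Where do the reacting atoms of the triazine stand? C1 and C5 lie across the ring from each other, with N2 and N8 forming the link between them on one side. Which bonds are new on the product side? C1-C6 forms and C5-C4 forms, and these two bonds bring both alkyne carbons into the new ring. Which bonds are gone? C1-N2 breaks and N8-C5 breaks. N2 and N8 depart as the dinitrogen molecule, joined by a triple bond. C4 and C6, joined by a triple bond in the alkyne, are ring neighbours in the product, where C6 and its hydrogen stand between C1 and C4.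

Reaction energies are differences between the separate, relaxed molecules of the two sides; only the level of the energy changes: the geometries are those of B3LYP-D3(BJ)/def2-SVP; the energies are electronic, in the gas phase. For this step the calculation gives a reaction energy of -108.2 kcal/mol at B3LYP-D3(BJ)/def2-SVP and of -106.7 kcal/mol at B3LYP-D3(BJ)/def2-TZVP; the shift is +1.5 kcal/mol. Within the class, over 156 counted steps, the shift has its median at +1.0 kcal/mol; 0.0 kcal/mol to +1.7 kcal/mol holds eight of ten; this step, one of those counted, lies inside that span. Given a further step of the class, add 1.0 kcal/mol to its reaction energy at B3LYP-D3(BJ)/def2-SVP to estimate the one at B3LYP-D3(BJ)/def2-TZVP, give or take 1.0 kcal/mol (how far the span above reaches from its median); what the margin covers is the shift's spread among the counted steps, not the error of either level. Applied to this step, the rule turns -108.2 kcal/mol into -107.2 kcal/mol (plus 1.0 kcal/mol); at B3LYP-D3(BJ)/def2-TZVP the calculation gives -106.7 kcal/mol; the difference, 0.5 kcal/mol, is inside the margin.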